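`C/[N:7]=[N+:5](\C)[N-:9]C1CC1.C[C:2]#[CH:6]>>C[N:7]1[N:5](C)[N:9](C2CC2)[CH:6]=[C:2]1C`

`C/[N:7]=[N+:5](\C)[N-:9]C1CC1.Cl[C:2]#[CH:6]>>C[N:7]1[N:5](C)[N:9](C2CC2)[CH:6]=[C:2]1Cl`

One class holds both reactions shown: taken from left to right as drawn, either one is a 1,3-dipolar cycloaddition of an azimine to an alkyne.

The single change between the two structures is the group on C2: a methyl group in the methyl member, a chlorine atom in the chloro member. On the left-hand side of each reaction stand two separate molecules. One is the same azimine in both members, an open chain of N7, N5 and N9 with a methyl group on N7, a methyl group on N5 and a cyclopropyl group on N9; N5 carries a formal positive charge and N9 a formal negative one. The other is a terminal alkyne, whose triple bond joins C2 to C6, with a hydrogen on C6. On the right-hand side stands one neutral molecule, a five-membered ring of N7, N5, N9, C6 and C2. In both members this ring has two new bonds, N7-C2 and N9-C6. The double bond between N7 and N5 is gone, and N7-N5 drops to a single bond; the triple bond between C2 and C6 is gone, and C2-C6 stands as a double bond. The changed group sits directly on C2, an atom whose bonds change, on both sides: on the alkyne at the left, on the ring at the right, where C2 is bonded to N7.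

Lower means more negative or less positive, and a lower member is named only where the two differ by more than 1.0 kcal/mol; neither the kind of energy nor the level changes: each number is an electronic reaction energy at B3LYP-D3(BJ)/def2-SVP; in the solvent model no structure is relaxed again: reactants and products stand as optimised in the gas phase; both reaction energies are defined alike: the difference between the separate, relaxed molecules of the two sides, with the left-hand side subtracted.

The methyl member's reaction energy in the gas phase amounts to -66.6 kcal/mol, the chloro member's to -61.2 kcal/mol; the two differ by 5.4 kcal/mol, with the methyl member the lower.

In a conductor-like polarizable continuum model of acetonitrile the methyl member shows a reaction energy of -57.4 kcal/mol, the chloro member one of -56.4 kcal/mol: too close to call, the difference being 1.0 kcal/mol.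

The chloro member's reaction energy less the methyl member's equals the energy of an exchange on paper, in which the chloro member's reaction runs forwards and the methyl member's backwards.

On going from the gas phase to the conductor-like model of acetonitrile the reaction energy of the methyl member shifts by +9.2 kcal/mol, the one of the chloro member by +4.8 kcal/mol; the difference was +5.4 kcal/mol and becomes +1.0 kcal/mol: a change of 4.4 kcal/mol.

Within the class (570 counted pairs from 377 reactions), by size, reaction energies shift by 6.7 kcal/mol in the median and differences change by 1.4 kcal/mol; eight in ten differences change by no more than 3.1 kcal/mol; a lower member is named in the gas phase in 447 pairs; in the conductor-like model of acetonitrile that member stays lower in 399, gives way in 4, and the call is too close in 44; that count includes this pair.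

Given a further pair from this class, the difference in the conductor-like model of acetonitrile can be put equal to the one in the gas phase, a rule that is off by 3.1 kcal/mol or less eight times out of ten; the ranking is kept in 399 of 447 ranked pairs; single reaction energies are shifted at least twice as much, 6.7 kcal/mol against 1.4 kcal/mol in the median; what is measured is the change of medium, not the error of the continuum model.

Held against that rule, this pair's difference changes by 4.4 kcal/mol, outside the rule's 3.1 kcal/mol; the ranking that can be given in the gas phase, with the methyl member lower, is too close to call in the conductor-like model of acetonitrile.

How often such an estimate holds was counted on some computed cases of the class; for further cases it may hold less often.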